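In `COC(=O)[C:6]#[N+:8][N-:1]C.c1csc([CH:5]=[O:7])c1>>COC(=O)[C:6]1=[N:8][N:1](C)[C@H:5](c2cccs2)[O:7]1`, the bonds to be made are C6-O7 and N1-C5, and no bond is broken outright. As drawn, from left to right, this step is a 1,3-dipolar cycloaddition of a nitrile imine to a carbonyl group. The nitrile imine on the left is a chain of three atoms, C6, N8 and N1, with a triple bond between C6 and N8, a formal positive charge on N8 and a formal negative charge on N1. C6 carries a methyl ester group through the ester's carbonyl carbon, and N1 carries a methyl group. The partner is an aldehyde built on thiophene: C5 is the carbonyl carbon, doubly bonded to O7, and it carries one hydrogen and a thiophene ring, joined at the ring carbon next to sulfur. On the right stands a single molecule, in which a ring of five atoms runs through O7, C6, N8, N1 and C5. C6-N8 drops to a double bond, the one double bond of the new ring, and O7-C5 drops to a single bond. The product has no formal charges: N8 is neutral and bonded to C6 and N1, and N1 is neutral with three single bonds, to N8, C5 and its methyl group. C5 now bears four different groups, namely O7, N1, hydrogen and the thiophene ring, and it is drawn as a stereocentre of one defined configuration. The geometries come from B3LYP-D3(BJ)/def2-SVP and stay the same at both levels; all energies are electronic energies in the gas phase; a reaction energy is the difference between the separate, relaxed molecules of the two sides. This step's reaction energy is -45.2 kcal/mol at B3LYP-D3(BJ)/def2-SVP and -52.3 kcal/mol at ωB97M-V/def2-TZVP, a shift of -7.1 kcal/mol. In this class, with 67 steps counted, shifts run from -7.6 kcal/mol to -4.9 kcal/mol in eight cases of ten, with a median of -5.9 kcal/mol; among those counted, this step lies inside that span. On a further step of the class, take 5.9 kcal/mol off the value at B3LYP-D3(BJ)/def2-SVP, and the result estimates its reaction energy at ωB97M-V/def2-TZVP, give or take 1.7 kcal/mol, that span's farthest reach from its median; such a margin covers the move from one level to the other and says nothing of the error left at the second. On this step: -45.2 kcal/mol less 5.9 kcal/mol gives -51.1 kcal/mol; at ωB97M-V/def2-TZVP the calculation gives -52.3 kcal/mol; 1.2 kcal/mol apart, inside the margin.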